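`C[N+:1](C)([C@H:5](c1ccccn1)[CH:8]=[CH2:3])[O-:7]`

C3-O7 has to be made and C5-N1 has to be broken in `C[N+:1](C)([C@H:5](c1ccccn1)[CH:8]=[CH2:3])[O-:7]>>C[N:1](C)[O:7][CH2:3]/[CH:8]=[CH:5]/c1ccccn1`.

As drawn, from left to right, this step is a [2,3]-Meisenheimer rearrangement of an allylic amine oxide.

What is the molecule on the left? It is an amine oxide with a formal positive charge on N1 and a formal negative charge on O7. N1 carries two methyl groups, O7 and C5. C5 is a stereocentre: it holds one hydrogen, a pyridyl ring joined through the ring carbon next to the ring nitrogen, and a vinyl group. That vinyl group is bonded to C5 through C8, and its methylene end is C3.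

What is the molecule on the right? It is an uncharged hydroxylamine ether. N1 is bonded to two methyl groups and O7, and O7 is bonded to C3.

What becomes of the chain C3, C8, C5? C3-C8 drops to a single bond, and C8-C5 rises to a double bond. C3 is a methylene group between O7 and C8. The double bond is drawn trans, with C3 on C8 opposite the pyridyl ring on C5. C5 holds one hydrogen and is not a stereocentre on this side.

The energies are electronic, in the gas phase; reaction energies are differences between the reactant and the product, each at its lowest located minimum; the geometries come from B3LYP-D3(BJ)/def2-SVP and stay the same at both levels.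

The reaction energy of this step is -18.2 kcal/mol at B3LYP-D3(BJ)/def2-SVP, -14.9 kcal/mol at B3LYP-D3(BJ)/def2-TZVP: the reaction energy shifts by +3.3 kcal/mol.

Among the 91 steps counted for this class, shifts run from +2.6 kcal/mol to +4.5 kcal/mol in eight cases of ten, with a median of +3.5 kcal/mol; this step is among those counted and lies inside that span.

With a further step of this class in hand, add 3.5 kcal/mol to its reaction energy at B3LYP-D3(BJ)/def2-SVP to estimate the one at B3LYP-D3(BJ)/def2-TZVP, allowing 1.0 kcal/mol, as far as that span reaches from the median; the margin is on the shift between the two levels alone, not on how accurate either level is.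

This step by the rule: -18.2 kcal/mol plus 3.5 kcal/mol comes to -14.7 kcal/mol, where B3LYP-D3(BJ)/def2-TZVP gives -14.9 kcal/mol; the two values lie 0.2 kcal/mol apart, inside the margin; the rule aside, 3.3 kcal/mol separates the value at B3LYP-D3(BJ)/def2-SVP from the value at B3LYP-D3(BJ)/def2-TZVP.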